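`C/[CH:9]=[CH:5]/[CH:2]=[CH2:6].CC1(C)CC(C)(C)[C:4]1=[S:7]>>CC1(C)CC(C)(C)[C:4]12[CH2:6][CH:2]=[CH:5][C@@H:9](C)[S:7]2`

`N#C/[CH:9]=[CH:5]/[CH:2]=[CH2:6].CC1(C)CC(C)(C)[C:4]1=[S:7]>>CC1(C)CC(C)(C)[C:4]12[CH2:6][CH:2]=[CH:5][C@@H:9](C#N)[S:7]2`

One class holds both reactions shown: taken from left to right as drawn, either one is a hetero-Diels-Alder reaction of a diene with a thiocarbonyl compound.

The two drawings differ at one place: the group on C9, a methyl group in the methyl member and a cyano group in the cyano member. On the left-hand side of each reaction stand two separate molecules. One is an open chain of four carbons, C6, C2, C5 and C9, with double bonds C6-C2 and C5-C9 and the varied group at the C9 end. The other is a four-membered carbon ring with two methyl groups on each of the two carbons flanking C4, and C4 carries a double bond to the sulfur atom S7. On the right-hand side of each reaction stands one molecule. Its new six-membered ring runs S7, C4, C6, C2, C5, C9, and C4 is shared with the four-membered ring as a spiro centre. Two bonds form in both members: C6-C4 and C9-S7. C6-C2 drops to a single bond, and so does C5-C9. C4-S7 drops to a single bond as well. C2-C5 rises to a double bond. The varied group sits directly on one of the atoms whose bonds change. On the left-hand side C9 holds it at the end of the chain, double-bonded to C5. On the right-hand side C9 holds it as a ring carbon, a stereocentre bonded to S7 and C5.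

Reaction energies are ranked with their signs, the more negative being the lower, and not ranked at 1.0 kcal/mol or less apart; the structures of reactants and products were optimised once, in the gas phase, and both media use them; a reaction energy is, for both members, the difference between the separate, relaxed molecules of the two sides, left-hand side subtracted from right-hand side; the reaction energies compared are electronic ones, from the single level B3LYP-D3(BJ)/def2-SVP.

In the gas phase, -29.2 kcal/mol is computed as the reaction energy of the methyl member, -25.5 kcal/mol as that of the cyano member: the methyl member is lower in reaction energy by 3.7 kcal/mol.

Taken in a conductor-like polarizable continuum model of acetonitrile, the reaction energy is -27.4 kcal/mol in the methyl member's case and -23.2 kcal/mol in the cyano member's; the methyl member's reaction energy is the lower of the two, by 4.2 kcal/mol.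

The cyano member's reaction energy less the methyl member's equals the energy of an exchange on paper, in which the cyano member's reaction runs forwards and the methyl member's backwards.

From the gas phase to the conductor-like model of acetonitrile, +1.8 kcal/mol is the shift of the methyl member's reaction energy and +2.3 kcal/mol that of the cyano member's; that takes the difference from +3.7 kcal/mol to +4.2 kcal/mol: a change of 0.5 kcal/mol.

From 54 reactions of this class 32 pairs were formed and counted: one reaction energy shifts by 1.5 kcal/mol and a pair's difference by 0.2 kcal/mol (median sizes); in eight pairs out of ten the difference changes by 0.5 kcal/mol at most; 26 pairs can be ranked in the gas phase, and in the conductor-like model of acetonitrile the ranking is unchanged in 26, reversed in none and lost, as too close, in none; the pairs counted for the class include this pair.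

On a further pair from this class, the difference in the gas phase is kept as the estimate in the conductor-like model of acetonitrile, with 0.5 kcal/mol either way covering eight cases out of ten; the lower member stays the lower in 26 of 26 pairs that can be ranked; one reaction energy alone shifts by 1.5 kcal/mol in the median, at least double the 0.2 kcal/mol of a difference; whether the continuum model is right in itself, these counts do not say.

For this pair the rule is off by 0.5 kcal/mol, a miss within the 0.5 kcal/mol that covers eight pairs in ten; the ranking is the same both times: the methyl member lies lower in the gas phase and in the conductor-like model of acetonitrile.

How often such an estimate holds was counted on some computed cases of the class; for further cases it may hold less often.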